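Read from the structures, the step `COC(=O)[N-:5][N+:3](C)=[CH2:8].C[Se][CH:7]=[CH2:9]>>COC(=O)[N:5]1[N:3](C)[CH2:8][CH2:9][C@@H:7]1[Se]C` places a methoxycarbonyl group on N5, a methyl group on N3 and a methylseleno group on C7, while C8 and C9 are methylene ends that carry hydrogen alone. The step drawn here, read from left to right, is a 1,3-dipolar cycloaddition of an azomethine imine to an alkene. The azomethine imine `[CH2:8]=[N+:3](C)[N-:5]C(=O)OC` offers a chain of three reacting atoms: N5, N3 and C8. N5 is the formally negative end of that chain and is bonded to the carbonyl carbon of the methoxycarbonyl group. N3 is the formally positive centre, and it holds the methyl group and a double bond to C8. C8 has two hydrogens and no other substituent. The alkene `[CH2:9]=[CH:7][Se]C` offers two reacting atoms, C7 and C9, joined by a double bond. C7 holds one hydrogen and the selenium atom of the methylseleno group. C9 is the terminal carbon, with two hydrogens.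

Two bonds form in this step. C8 of the azomethine imine joins C9 of the alkene, giving the new bond C8-C9, and N5 joins C7, giving the new bond N5-C7. The methylene end of one partner thus meets the methylene end of the other, and the nitrogen end meets the carbon that bears selenium. C8-N3 drops to a single bond, and C9-C7 drops to a single bond. N3 stays bonded to C8, and C7 stays bonded to C9. The formal charges on N5 and N3 are absent from the drawn product.

Going round the atoms, the product `COC(=O)[N:5]1[C@@H:7]([Se]C)[CH2:9][CH2:8][N:3]1C` has a five-membered ring, in the order N5, N3, C8, C9, C7, and the two nitrogens remain directly bonded in it. N5 keeps the methoxycarbonyl group and N3 keeps its methyl group. C8 and C9 are now ring methylene groups. C7 holds nitrogen, selenium, carbon and hydrogen, four different neighbours, and it is a stereocentre, drawn with one configuration. The transition state of this step has the exo shape.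

How far a bond has come means the share that it has made of its change in Wiberg bond order between the path's two ends; energies are electronic, at B3LYP-D3(BJ)/def2-SVP, in the gas phase, counted from the complex of the two partners. 10.2 kcal/mol up to the saddle point, -38.6 kcal/mol from end to end of the path. The saddle point in numbers: C8-C9 2.19 Å (bond order 0.37) and N5-C7 2.37 Å (bond order 0.22). There the two forming bonds have come 30% of their way on the mean; in its class, 120 steps computed alike, the median is 31% and eight of ten lie between 27% and 34%: this step lies inside that span. These steps split at their median reaction energy, -37.5 kcal/mol: the more downhill half has its saddle points at a median of 31%, the other half at 32%: within a point of each other: in this class the two halves do not part; this step is of the more downhill half. Beside two other classes computed alike, from the most downhill on, each with its median reaction energy and the median of how far the bonds have come at its saddle points: this step's own class, 120 steps: -37.5 kcal/mol, 31%; 43 steps of the kind a 4 pi electrocyclic ring closure of a pentadienyl cation: -19.5 kcal/mol, 29%; 74 steps of the kind a loss of dinitrogen from a 2,5-disubstituted tetrazole to a nitrile imine: +20.4 kcal/mol, 68%. Eight of ten or more of the steps of this step's class keep within 4 points of its median; allow for as much on a next step of the class.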